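Ammonia borane, `[BH3-:8][NH3+:7]`, offers two neighbouring reacting atoms: boron B8 carries three hydrogens, among them H8, and nitrogen N7 carries three, among them H7. As drawn, B8 bears a formal negative charge and N7 a formal positive one. The second partner, `Fc1c(F)c(F)c(C[CH:6]=[O:5])c(F)c1F`, is an aldehyde: C6 is the carbonyl carbon, doubly bonded to O5, and it carries one hydrogen and a methylene group. That methylene group links C6 to a six-membered carbon ring with a fluorine on each of its five remaining positions. The step as drawn is `[BH3-:8][NH3+:7].Fc1c(F)c(F)c(C[CH:6]=[O:5])c(F)c1F>>[BH2:8][NH2:7].Fc1c(F)c(F)c(C[CH2:6][OH:5])c(F)c1F`.

Reading across the arrow, H7 leaves N7 and ends on O5, while H8 leaves B8 and ends on C6. Two bonds therefore form, H7-O5 and H8-C6, and two break, H7-N7 and B8-H8. The atoms O5 and C6 are bonded to each other, as are N7 and B8, so the two hydrogens start on neighbouring atoms and end on neighbouring atoms. C6-O5 drops to a single bond, so the aldehyde becomes a primary alcohol, with C6 carrying two hydrogens and the methylene group, and O5 carrying the former H7. On the other side, B8 and N7 remain joined in aminoborane, where each atom carries two hydrogens and neither bears a formal charge. No bond of the fluorinated ring or of the methylene carbon changes as drawn. The drawing settles where each atom ends up; it does not settle the sequence in which the bonds change, and that question is not taken up in this discussion. The calculation has one saddle point for this step, and the matter at hand is its height.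

Energies are electronic, at B3LYP-D3(BJ)/def2-SVP; the barrier is counted from the complex of the two partners; each number in a solvent rests on single points at the gas-phase geometries and is set against the gas phase; 0.5 kcal/mol or less counts as about the same. For this step the calculation finds a barrier of 9.7 kcal/mol in the gas phase. The conductor-like model raises the barrier by 3.0 kcal/mol in acetonitrile and raises it by 1.7 kcal/mol in toluene. SMD raises the barrier by 4.3 kcal/mol in acetonitrile and raises it by 1.8 kcal/mol in toluene. For acetonitrile SMD leaves the barrier 1.3 kcal/mol above the conductor-like model's, the larger of the two gaps between the models. Charges are IAO charges. The named atoms are H7 on N7, H8 on B8, and the aldehyde carbon C6 with its oxygen O5, and at them H7-N7 and B8-H8 break, H7-O5 and H8-C6 form, and C6-O5 drops to a single bond. The named atoms bear about as much charge, whatever its sign, at the transition state as at the reactant end of the path. In every 100 steps computed alike whose named atoms bear about as much charge, signs aside, at the transition state, acetonitrile in the conductor-like model lowers the barrier in 51, raises it in 16 and leaves it about the same in 33: this step belongs to the 16 with the higher barrier; in SMD acetonitrile raises this step's barrier.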